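`C/[CH:3]=[CH:4]/[CH:7]=[CH2:5].C=C[CH:6]=[O:9]`

To the forecaster, the two molecules suggested a cycloaddition in which a four-carbon diene would take up the carbonyl group of the aldehyde as its two-atom partner. The drawn structures show what has to happen. C3, the diene end that carries the methyl group, is joined in the product to the carbonyl carbon C6. C5, the unsubstituted methylene end, is joined to the carbonyl oxygen O9. The product holds these four atoms and the two inner diene carbons in a ring of six atoms, with the vinyl group still attached at C6.

The forecaster reasoned that a carbonyl group without any activation should be a reluctant two-atom partner, and it reasoned that conjugation with the vinyl group would stabilise it further. The barrier was therefore expected to lie above that of an ordinary cycloaddition at an activated carbon-carbon double bond. The forecaster thought that the methyl group would help by pushing up the occupied orbital of the diene. It also expected the methyl group to get in the way at the carbon that makes the new carbon-carbon bond. For the geometry, the forecaster argued that the carbonyl carbon should be the electrophilic end and would pair with the more nucleophilic diene terminus, which it took to be C3, probably mistakenly, since in such a diene that terminus is normally the unsubstituted C5. The carbon-carbon contact was thus expected to be the shorter of the two, and the carbon-oxygen contact was expected to be the longer. The forecaster judged that both partial bonds would be moderately developed, so that the saddle point should be central.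

For naming the molecules, partner A is `[CH2:5]=[CH:7]/[CH:4]=[CH:3]/C`, which bears C3, C4, C5 and C7, and partner B is `C=C[CH:6]=[O:9]`, which bears C6 and O9. In the optimised saddle point the reacting atoms form a ring of six atoms in the endo arrangement, and the path runs in one stage. The carbon-carbon contact comes out as a C3-C6 distance of 2.15 Å at the transition state, against a C3-C6 distance of 1.55 Å at the product end of the path. The blind forecast of 2.12 Å for C3-C6 at the transition state came out 0.03 Å too short, which counts as a hit. For the contact to oxygen the same structure has a C5-O9 distance of 1.90 Å, and the finished ring shows a C5-O9 distance of 1.41 Å at the product end of the path. On that distance, the blind forecast of 2.22 Å for C5-O9 at the transition state came out 0.32 Å too long.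

How far each bond has come is a matter of bond order; by bond order is meant the Wiberg bond order in the IAO basis, by charge the IAO charge, at B3LYP-D3(BJ)/def2-SVP. The calculation finds C3-C6 with a bond order of 0.40 at the transition state and C5-O9 with a bond order of 0.44. Within the diene skeleton, the saddle point shows C3-C4 with a bond order of 1.40, C4-C7 with a bond order of 1.45 and C7-C5 with a bond order of 1.40. The carbonyl bond appears as C6-O9 with a bond order of 1.39. Expressed as progress, the two forming bonds have made 43% of their change in bond order on average. As to where the saddle point lies along the way, the blind forecast that the transition state would be central holds: this is a central transition state.

The electrons move between the two molecules as well: partner A has given up 0.21 e of charge at the transition state. The frontier orbitals can be set beside this, since the gap from the HOMO of partner B to the LUMO of partner A at B3LYP-D3(BJ)/def2-SVP, 6.4 eV, is larger than the gap from the HOMO of partner A to the LUMO of partner B at B3LYP-D3(BJ)/def2-SVP, 4.2 eV.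

The energies remain, with one convention: unless something else is named, an energy here is an electronic energy at ωB97M-V/def2-TZVP on geometries from B3LYP-D3(BJ)/def2-SVP in the gas phase, and a barrier is counted from the separated molecules. Bending the two molecules into their saddle-point shapes has a cost, and the 28.2 kcal/mol of electronic energy to distort partner A, the 12.4 kcal/mol of electronic energy to distort partner B and the electronic interaction energy of -18.7 kcal/mol between them add up to the barrier of 21.9 kcal/mol in electronic energy above the separated molecules at B3LYP-D3(BJ)/def2-SVP in the gas phase. The finished ring corresponds to a reaction energy of -22.7 kcal/mol in electronic energy between the separate, relaxed molecules of the two sides at ωB97M-V/def2-TZVP//B3LYP-D3(BJ)/def2-SVP in the gas phase. The climb to the saddle point is a barrier of 27.4 kcal/mol in electronic energy above the separated molecules at ωB97M-V/def2-TZVP//B3LYP-D3(BJ)/def2-SVP in the gas phase. The blind forecast of 26.0 kcal/mol for the barrier in electronic energy above the separated molecules at ωB97M-V/def2-TZVP//B3LYP-D3(BJ)/def2-SVP in the gas phase came out 1.4 kcal/mol too low, which counts as a hit.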